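`O=C(C(F)(F)F)[C:8]#[N+:9][S-:3].C1COC([C:4]#[N:5])O1`

Two bonds have to be made, C8-N5 and S3-C4, and none has to be broken, on the way across `O=C(C(F)(F)F)[C:8]#[N+:9][S-:3].C1COC([C:4]#[N:5])O1>>O=C(C(F)(F)F)[c:8]1[n:9][s:3][c:4](C2OCCO2)[n:5]1`.

As drawn, from left to right, this step is a 1,3-dipolar cycloaddition of a nitrile sulfide to a nitrile.

What does the left side hold? The nitrile sulfide `O=C(C(F)(F)F)[C:8]#[N+:9][S-:3]` has a chain of three reacting atoms, C8, N9 and S3. C8 is triple-bonded to N9, N9 carries a formal positive charge, and S3, at the end of the chain, carries a formal negative charge. The nitrile `C1COC([C:4]#[N:5])O1` has a triple bond between C4 and N5, with N5 at the end of its chain.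

What stands on the reacting atoms? C8 carries a carbonyl carbon, and that carbon bears a trifluoromethyl group. C4 carries a carbon of a five-membered ring made of three carbons and two oxygens. This ring carbon lies between the two oxygens, and the other two ring carbons are methylene groups. S3 and N5 carry no further group.

What does the right side hold? It holds one molecule, `O=C(C(F)(F)F)[c:8]1[n:9][s:3][c:4](C2OCCO2)[n:5]1`. With C8-N5 and S3-C4 in place, C8, N9, S3, C4 and N5 make up a five-membered ring of two carbons, two nitrogens and one sulfur. The formal charges on N9 and S3 are gone from the drawing.

What of the two triple bonds? C8-N9 and N5-C4 are triple on the left, and on the right each is a bond of the new ring.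

All energies are electronic energies in the gas phase; reaction energies are differences between the separate, relaxed molecules of the two sides; both levels are run on one set of geometries, from B3LYP-D3(BJ)/def2-SVP. From B3LYP-D3(BJ)/def2-SVP to B3LYP-D3(BJ)/def2-TZVP this step's reaction energy goes from -56.6 kcal/mol to -52.6 kcal/mol; that is a shift of +4.0 kcal/mol. Among the 61 steps counted for this class, the median shift is +3.3 kcal/mol, with eight of ten between +2.6 kcal/mol and +4.0 kcal/mol; this step is among those counted and lies at the upper end of that span. For a further step in this class, the estimate of the reaction energy at B3LYP-D3(BJ)/def2-TZVP is the value at B3LYP-D3(BJ)/def2-SVP plus 3.3 kcal/mol, with a margin of 0.7 kcal/mol, as far as that span reaches from the median; it is the shift's spread that the margin measures: how near either level comes to the true value is another matter. Applied to this step, the rule turns -56.6 kcal/mol into -53.3 kcal/mol (plus 3.3 kcal/mol); the calculation at B3LYP-D3(BJ)/def2-TZVP has -52.6 kcal/mol, 0.7 kcal/mol away, inside the margin. This step's reaction energy is better taken from ωB97M-V/def2-TZVP, which on the same geometries gives -64.4 kcal/mol.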